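How high is the barrier for this step? We put the drawing on the board and read it before we touch any energy: `[Pd:5]([C@@H:4]([CH2:6]c1cn(-c2cc(Cl)ccc2)c(=O)cc1)C(OC)=O)([Br:3])<-[P:1](C)(C)C>>[PdH:5]<-1(<-[CH:4](C(OC)=O)=[CH:6]1c1ccc(=O)n(c1)-c1cccc(Cl)c1)([Br:3])<-[P:1](C)(C)C`.

The step is the loss of a beta hydrogen from a palladium alkyl to the metal.

We begin at the metal and walk outward. C4 is drawn as a stereocentre; it carries a methyl ester and sits on Pd5. Its neighbour C6 carries H6 and a pyridone ring. The ring nitrogen bears a phenyl group with a chlorine at the meta position, the ring carbonyl sits beside that nitrogen, and C6 attaches one carbon away from the nitrogen on its other side. At the start Pd5 holds trimethylphosphine and bromide.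

Geometries and energies rest on OrbMol v2, which is a neural network potential.

Which atoms move? In the drawing Pd5-H6 forms while C6-H6 breaks; C6 joins Pd5 as part of the bound alkene. The end drawing has Pd5 carrying the alkene, the former H6, Br3 and P1 together.

Now we list what the drawing leaves open. Does the metal already hold the hydrogen before the step begins? The drawing omits it, but at the start H6 and C6 are already held by Pd5, an agostic contact. Which atoms face each other across the metal at either end? On Pd5, C4 lies opposite P1 at the start and the former H6 opposite Br3 at the end, and no rearranged form was examined. On which sides of the new alkene do the ester and the pyridone land? The bound alkene ends with its two groups on opposite sides of the double bond.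

What does the hydrogen do along the way? In the reactant form C6-H6 is 1.23 Å, at the transition state 1.66 Å. Pd5-H6 is 1.56 Å in the transition state and 1.53 Å in the product form. The angle C6-H6-Pd5 is 89° at the saddle and 62° in the product form.

What happens to the carbons that become the alkene? C4-C6 is 1.48 Å in the reactant form, 1.41 Å in the transition structure and 1.36 Å in the product form. Pd5-C6 goes from 2.27 Å in the reactant form to 2.26 Å at the saddle point. In the reactant form Pd5-C4 is 2.06 Å, at the saddle point 2.14 Å, in the product form 2.28 Å.

And do the phosphine and the bromide stay put while all this goes on? At the saddle point Pd5-P1 stands at 2.28 Å; it is 2.33 Å in the reactant form and 2.24 Å in the product form. Pd5-Br3 goes from 2.44 Å in the reactant form to 2.49 Å at the transition state and to 2.55 Å in the product form.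

We now have the shape at all three points, and we return to the question we opened with.

OrbMol v2 was fitted to ωB97M-V/def2-TZVPD; a small network trained at this level on like steps corrected the electronic energies.

The electronic energies include no zero-point energy, while a hydrogen moves in this step.

Numbers mean gas-phase electronic energy, counted from the starting minimum.

The path from the drawing runs over a saddle point 1.3 kcal/mol above the start.

One starting conformer lies behind the barrier.

The step ends 6.8 kcal/mol below its start. One barrier of the step, forward or back, lies near the method's error.

This is one step of the cycle, from a complex treated as already formed.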